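Bonds to track in `CC[C:1](=[O:4])/[C:8](Cl)=[C:7](/C)[O:9][Si:5](C)(C)C>>CC/[C:1]([O:4][Si:5](C)(C)C)=[C:8](\Cl)[C:7](C)=[O:9]`: O4-Si5 is the one to make, O9-Si5 the one to break. The step drawn here, read from left to right, is a 1,5-shift of a silyl group between the two oxygens of a silyl enol ether of a 1,3-dicarbonyl compound.

The left side is a single open-chain molecule. Its carbon backbone runs from an ethyl group to C1, on to C8 and C7, and ends in a methyl group on C7. C1 is a ketone carbon: it bears the ethyl group, a double bond to O4 and a single bond to C8. C8 bears a chlorine atom, the single bond to C1 and a double bond to C7. C7 bears the methyl group and O9, and O9 carries Si5, which has three methyl groups of its own. So O9 is the enol ether oxygen, O4 is the carbonyl oxygen, and the three carbons C1, C8 and C7 lie between them. As drawn, C1 and O9 stand on the same side of the double bond between C8 and C7, with the chlorine atom and the methyl group on the other side.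

Si5 changes partner: O4-Si5 forms and O9-Si5 breaks, and Si5 keeps its three methyl groups. The backbone changes in the same step: C1-C8 rises to a double bond, C7-O9 rises to a double bond, O4-C1 drops to a single bond, and C8-C7 drops to a single bond.

New in `CC/[C:1]([O:4][Si:5](C)(C)C)=[C:8](\Cl)[C:7](C)=[O:9]` are a silyl enol ether at the ethyl end and a ketone at the methyl end: C1 now bears O4 with its silyl group, C7 is the ketone carbon, and C8 bears the chlorine atom between them.

In this class one molecule passes through the saddle point; level, geometries and harmonic frequencies: B3LYP-D3(BJ)/def2-SVP; an ideal gas, 298.15 K, 1 atm; barriers count from the reactant at its lowest located minimum. From electronic to Gibbs free energy a barrier adds three changes: zero-point energy, thermal enthalpy, and entropy times minus the temperature. This reaction's barrier: 9.8 kcal/mol in electronic energy, 12.2 kcal/mol in free energy; the correction is +2.4 kcal/mol. One molecule keeps its translation and nearly all its rotation: the entropy term alone comes to +3.1 kcal/mol. Four in five of 106 counted reactions of the class show a correction from +0.4 kcal/mol to +2.2 kcal/mol, median +1.2 kcal/mol; here it lies over that range. What to try on a further reaction of the class: add 1.2 kcal/mol, allow a margin of 1.0 kcal/mol; at least four cases in five stayed inside that. Here: 9.8 kcal/mol plus 1.2 kcal/mol makes 11.0 kcal/mol, against 12.2 kcal/mol computed: 1.2 kcal/mol apart, outside the margin.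

How often such an estimate holds was counted on some computed cases of the class; for further cases it may hold less often.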